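What has to be known first? What is drawn: `Brc1ccc(cc1)C1C[C@@H](N(N=1)C(=O)C)c1cc(cc([c:3]1[O-:5])Br)Br.C[CH2:9][Br:6]>>N1=C(c2ccc(Br)cc2)C[C@@H](N1C(=O)C)c1cc(cc(Br)[c:3]1[O:5][CH2:9]C)Br.[Br-:6]`. The forecaster thought first of O5 attacking C9 from the back, with bromide leaving from the opposite side in one step. In kind, the step is a substitution of halide by an aryloxide. The structures settle only this much: O5 carries the formal negative charge and sits on C3 of the ring, O5-C9 forms, and C9-Br6 breaks.

What would the height of the barrier depend on? The forecaster reasoned that the oxygen's charge was spread into the ring and steadied by the two bromines on that ring. It judged the anion fairly weak as a nucleophile. The forecaster reasoned that the groups on either side of the oxygen would force C9 to approach between them. It expected the methyl group on C9 to add some further cost. The forecaster judged bromide a good leaving group and expected only a moderate driving force. It expected the tighter transition state to add a little through entropy. It concluded that these points gave a single figure for the barrier.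

How long should the changing bonds be at the top? The forecaster pictured a roughly central transition state, perhaps slightly late. It expected C9-Br6 to be stretched beyond its normal length and O5-C9 to sit well beyond its final length.

Before any energy can be read, one convention is needed: gas-phase free energy (Grimme's treatment of low modes, 298 K, 1 atm) is meant, measured from the complex of both partners, save where noted. Behind both geometries and energies stands OrbMol v2, which is a neural network potential.

How high does the barrier lie, then? The calculation returns a barrier of 20.3 kcal/mol. The blind guess of 19.0 kcal/mol for the barrier came out 1.3 kcal/mol too low. One starting conformer lies behind the barrier.

The look of the saddle point comes next, and it needs a definition: GFN2-xTB yielded charges and Wiberg bond orders. What angle do the three reacting atoms make? The computed structure has an angle O5-C9-Br6 of 160° at the saddle point. How far has each bond changed there? The saddle point shows an O5-C9 bond order of 0.31 at the transition state and a C9-Br6 bond order of 0.50. The ring bond to the oxygen also has to be asked about, and it stands at a C3-O5 bond order of 1.33. And where does the charge sit? The substrate has given up charge at the transition state, and the bromoethane has taken up charge at the transition state.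

What remains to be known is the length of each changing bond. For the bond to bromine, the computation gives C9-Br6 measuring 1.97 Å at the reactant end of the path and C9-Br6 measuring 2.52 Å at the transition state. The forecast of 2.40 Å for C9-Br6 turned out 0.12 Å too short. For the new bond to oxygen, the optimised structures show O5-C9 at 1.46 Å at the end of the path and O5-C9 measuring 2.02 Å at the transition state. The forecast of 2.02 Å for O5-C9 proved right to the printed digit. The potential was fitted to ωB97M-V in def2-TZVPD.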